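`C#[C:9][C:4](N)=O.N[CH:6]=[O:1]`

The bonds to make and break sit between the labelled atoms C9, C6, C4 and O1 of `C#[C:9][C:4](N)=O.N[CH:6]=[O:1]>>C#[C:9][CH:6](N)[O:1][C:4](N)=O`. In this step a carbon-carbon bond forms, a carbon-oxygen bond forms, a carbon-carbon bond breaks and a carbon-oxygen double bond becomes a single bond; the steps of its class, steps that start from two molecules, taken from a public data set and computed anew, all share this pattern of bonds between the same elements. The sorting looks at the changing bonds and at which of them share an atom, at nothing beyond in the molecules; the members hold up to 10 non-hydrogen atoms. Propiolamide `C#[C:9][C:4](N)=O` is a primary amide with a terminal alkyne on its carbonyl carbon: C4 carries the amino group and a doubly bonded oxygen, and its other neighbour is C9, the inner alkyne carbon, whose triple bond runs out to a terminal carbon with one hydrogen. Formamide `N[CH:6]=[O:1]` is also a primary amide: C6 carries one hydrogen, an amino group and O1 as its carbonyl oxygen. The two bonds under attack are C4-C9 in one molecule and C6-O1 in the other. C4-C9 breaks. C9-C6 forms, and the ethynyl unit passes from C4 to C6. C4-O1 forms, and C6-O1 drops to a single bond. At the saddle point the reacting atoms C4, C9, C6 and O1 stand in a ring of four atoms. New in the product `C#[C:9][CH:6](N)[O:1][C:4](N)=O` are the bonds C9-C6 and C4-O1: C6 is now a saturated carbon bearing hydrogen, amino, ethynyl and O1, and O1 bridges C6 to C4, the carbonyl carbon of a carbamate. Both barriers are electronic energies in the gas phase, counted from the separated molecules, on geometries from B3LYP-D3(BJ)/def2-SVP. -0.8 kcal/mol: by so much this step's barrier moves from M06-2X/def2-TZVP, 61.1 kcal/mol, to ωB97M-V/def2-TZVP, 60.3 kcal/mol. In its class, 73 steps computed alike, the same change comes to +0.9 kcal/mol in the median and to between -0.5 kcal/mol and +1.5 kcal/mol in eight of ten: this step lies under the lower end of that span. The class's median move, +0.9 kcal/mol, is smaller than the allowance, so it is the allowance that counts; the barrier at ωB97M-V/def2-TZVP of a next step computed alike is estimated by its barrier at M06-2X/def2-TZVP with the class's median added, give or take 1.4 kcal/mol: eight of ten or more of the counted steps lay inside. For this step the sum of 61.1 kcal/mol and the median is 62.0 kcal/mol; the barrier at ωB97M-V/def2-TZVP is 60.3 kcal/mol, 1.7 kcal/mol away, outside the allowance; without the median the distance is 0.8 kcal/mol; for this one step adding the median widens the miss. This step is itself among the 73 steps counted.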